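`C[c:5]1[n:2][n:4](-c2cccc(-c3ccco3)c2)[c:1](=O)[o:3]1`

C5-O3, N4-C1, C5-N2, C1-O3: which of these bonds have to be made and which have to be broken in `C[c:5]1[n:2][n:4](-c2cccc(-c3ccco3)c2)[c:1](=O)[o:3]1>>C[C:5]#[N+:2][N-:4]c1cccc(-c2ccco2)c1.O=[C:1]=[O:3]`?

The step drawn here, read from left to right, is a loss of carbon dioxide from a 1,3,4-oxadiazol-2(3H)-one to a nitrile imine.

Start with the reactant, and read its ring with me. You have a five-membered ring that runs C5, N2, N4, C1, O3 and back to C5. C5 carries a methyl group and is drawn with a double bond to N2. N2 carries no substituent and links C5 to N4. N4 carries an aryl group: a benzene ring joined through one of its carbons, with a furan ring at the meta position. C1 stands between N4 and O3 and carries a carbonyl oxygen outside the ring. O3 closes the ring through its bond to C5.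

Which bonds break? Two of them: C5-O3 and N4-C1. Cut both and you have two fragments: C5, N2 and N4 with their substituents in one, and C1, O3 and the carbonyl oxygen in the other. Does any bond form between atoms that were apart? None does: each bond in the products already stands in the reactant.

What is new, then? C1-O3 rises to a double bond, and C1 now bears two double bonds to oxygen: that fragment is carbon dioxide. In the other fragment, an open chain, C5-N2 is drawn as a triple bond, with a formal positive charge on N2 and a formal negative charge on N4. The methyl group stays on C5 and the aryl group stays on N4.

Both barriers count from the reactant at its lowest located minimum, at B3LYP-D3(BJ)/def2-SVP, with geometries and harmonic frequencies of that level, as an ideal gas at 298.15 K and 1 atm; in this class one molecule passes through the saddle point.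

From electronic to Gibbs free energy a barrier adds three changes: zero-point energy, thermal enthalpy, and entropy times minus the temperature.

This reaction's barrier: 54.1 kcal/mol in electronic energy, 48.5 kcal/mol in free energy; the correction is -5.6 kcal/mol.

One molecule keeps its translation and nearly all its rotation: the entropy term alone comes to -2.9 kcal/mol.

83 reactions counted for the class: a median correction of -5.0 kcal/mol, four in five between -5.7 kcal/mol and -4.2 kcal/mol; here it lies inside that range.

What to try on a further reaction of the class: take off 5.0 kcal/mol, allow a margin of 0.8 kcal/mol; at least four cases in five stayed inside that.

Here: 54.1 kcal/mol less 5.0 kcal/mol leaves 49.1 kcal/mol, against 48.5 kcal/mol computed: 0.6 kcal/mol apart, inside the margin.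

How often such an estimate holds was counted on some computed cases of the class; for further cases it may hold less often.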